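Notes to self. Groups on the reacting atoms, read straight off the drawing: `c1cc([C@H:4]([CH:8]=[CH2:3])[O:1][C:6]#[N:9])ccn1>>c1cc(/[CH:4]=[CH:8]/[CH2:3][N:9]=[C:6]=[O:1])ccn1`. In the reactant C4 carries one hydrogen, the nitrogen heterocycle (joined through the ring carbon opposite the ring nitrogen), O1, and a vinyl group made of C8 and its terminal methylene end C3. O1 in turn carries the cyano group, with C6 triple-bonded to N9. So C4 is a stereocentre.

Walk along the chain from N9: C6, O1, C4, C8, C3. Its two ends are the terminal nitrogen and the terminal methylene carbon, and the product has exactly these two joined, with C3 now a methylene carbon bonded to N9. At the saddle point the reacting atoms form a ring of six atoms: N9, C6, O1, C4, C8 and C3.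

Now the bookkeeping. N9-C3 forms. O1-C4 breaks. That makes one bond formed and one broken, and the remaining changes are changes of order along the same chain. C4-C8 rises to a double bond and C8-C3 drops to a single bond, so the alkene now stands on the carbon attached to the nitrogen heterocycle. C6-O1 rises to a double bond and N9-C6 drops to a double bond, so the oxygen and the cyano group become an isocyanate group. The product alkene is drawn trans, with the nitrogen heterocycle on C4 and the methylene carbon on C8, and C4 is now a plain alkene carbon. The nitrogen heterocycle comes through untouched, still attached to C4.

How high is the barrier to this shift? No structure was relaxed in a solvent: each number there rests on single points at the gas-phase geometries and is set against the gas phase; energies are electronic, at B3LYP-D3(BJ)/def2-SVP, the barrier counted from the minimum at the reactant end of the path; 0.5 kcal/mol or less counts as about the same. In the calculation the step has a barrier of 10.6 kcal/mol in the gas phase. In acetonitrile the conductor-like model lowers the barrier by 2.6 kcal/mol and SMD lowers it by 3.4 kcal/mol. In toluene the conductor-like model lowers the barrier by 1.4 kcal/mol and SMD lowers it by 1.9 kcal/mol. In the conductor-like model the barrier comes out 1.2 kcal/mol lower in acetonitrile than in toluene. Charges are IAO charges. The labelled atoms are, as drawn, O1, C6 and N9 of the cyanate group and the allyl carbons C4, C8 and C3; at them N9-C3 forms, O1-C4 breaks, C6-O1 rises to a double bond, C4-C8 rises to a double bond, N9-C6 drops to a double bond and C8-C3 drops to a single bond. Signs aside, the labelled atoms bear about as much charge at the transition state as at the reactant end of the path. Take 100 steps computed alike whose labelled atoms bear about as much charge, signs aside, at the transition state: acetonitrile in the conductor-like model lowers the barrier in 51 of them, leaves it about the same in 33 and raises it in 16; this step is among the 51 with the lower barrier; in SMD acetonitrile lowers this step's barrier.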